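Take the step as drawn: `COC(=O)C[C:6]#[N+:1][S-:7].CO/[CH:5]=[CH:8]/C>>COC(=O)C[C:6]1=[N:1][S:7][C@@H:8](C)[C@@H:5]1OC`. On the left, C6 is the carbon of a triple bond to N1, and it carries a methylene group joined to a methyl ester. N1 bears the formal positive charge, and S7, the end atom of the chain, bears the formal negative charge. On the alkene, C5 carries a methoxy group and C8 a methyl group, and each of the two also carries one hydrogen. On the right, C6 is bonded to C5 and S7 to C8, so a ring of five atoms closes: C6, N1, S7, C8 and C5. Two bonds form, C6-C5 and S7-C8. C6-N1 is drawn triple on the left and double on the right, and C5-C8 drops to a single bond.

As drawn, from left to right, this step is a 1,3-dipolar cycloaddition of a nitrile sulfide to an alkene.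

That much the drawing settles. What it leaves open is a matter of energy. How high does the barrier stand? How much energy lies between the two sides? And how much of each figure belongs to the step, and how much to the level used? A sceptic asks first where the geometries come from. The saddle point and the minima on both sides were optimised at B3LYP-D3(BJ)/def2-SVP, and each other level named here is a single point on those geometries. Each figure needs its convention: unless something else is named, an energy here is an electronic energy at B3LYP-D3(BJ)/def2-SVP in the gas phase, and a barrier is counted from the separated molecules.

How high, then, is the barrier? The calculation starts from a 5.3 kcal/mol barrier in electronic energy above the separated molecules at B3LYP-D3(BJ)/def2-SVP in the gas phase. Is that figure tied to its level? Three single points can be asked in turn. The first brings a 16.0 kcal/mol barrier in electronic energy above the separated molecules at B3LYP/6-31G(d)//B3LYP-D3(BJ)/def2-SVP in the gas phase. The second brings a 5.8 kcal/mol barrier in electronic energy above the separated molecules at B3LYP-D3(BJ)/6-31G(d)//B3LYP-D3(BJ)/def2-SVP in the gas phase. The third brings a 4.8 kcal/mol barrier in electronic energy above the separated molecules at PBE0-D3(BJ)/def2-SVP//B3LYP-D3(BJ)/def2-SVP in the gas phase.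

Now the two ends of the step: what separates the molecules on the left from the molecule on the right? The geometries' own level has a reaction energy of -43.2 kcal/mol in electronic energy between the separate, relaxed molecules of the two sides at B3LYP-D3(BJ)/def2-SVP in the gas phase. The first single point has a reaction energy of -35.5 kcal/mol in electronic energy between the separate, relaxed molecules of the two sides at B3LYP/6-31G(d)//B3LYP-D3(BJ)/def2-SVP in the gas phase. The second has a reaction energy of -44.5 kcal/mol in electronic energy between the separate, relaxed molecules of the two sides at B3LYP-D3(BJ)/6-31G(d)//B3LYP-D3(BJ)/def2-SVP in the gas phase. The third has a reaction energy of -51.4 kcal/mol in electronic energy between the separate, relaxed molecules of the two sides at PBE0-D3(BJ)/def2-SVP//B3LYP-D3(BJ)/def2-SVP in the gas phase.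

One question remains for the saddle point: how far does each single point stand from the barrier it started with? Take the first again: set against B3LYP-D3(BJ)/def2-SVP, B3LYP/6-31G(d)//B3LYP-D3(BJ)/def2-SVP raises the barrier, counted from the separated molecules, by 10.7 kcal/mol, both in electronic energy in the gas phase. Then the second: set against B3LYP-D3(BJ)/def2-SVP, B3LYP-D3(BJ)/6-31G(d)//B3LYP-D3(BJ)/def2-SVP moves the barrier, counted from the separated molecules, by 0.5 kcal/mol, which counts as about the same, both in electronic energy in the gas phase. And the third: set against B3LYP-D3(BJ)/def2-SVP, PBE0-D3(BJ)/def2-SVP//B3LYP-D3(BJ)/def2-SVP moves the barrier, counted from the separated molecules, by 0.5 kcal/mol, which counts as about the same, both in electronic energy in the gas phase.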